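`c1c[c:2]([N:1]=[N+:4]=[N-:9])[n:7]cc1C1CCC1>>c1c[c:2]2[n:1][n:4][n:9][n:7]2cc1C1CCC1`

`c1coc(-c2cc[c:2]([N:1]=[N+:4]=[N-:9])[n:7]c2)n1>>c1coc(-c2cc[c:2]3[n:1][n:4][n:9][n:7]3c2)n1`

The pair shown is made of two reactions of a single class: each time, from left to right as drawn, an azide-tetrazole ring closure.

One group is swapped between the two structures: the cyclobutyl member carries a saturated four-membered carbon ring on the pyridine ring, and the oxazol-2-yl member carries a five-membered oxazole ring at that position, joined through the carbon between its oxygen and its nitrogen. Left-hand side, for either member: a pyridine ring with an azide on C2, and N7 as the ring nitrogen next to C2. The azide chain runs N1, N4, N9, with a formal plus charge on N4 and a formal minus charge on N9. Right-hand side, for either member: a fused bicycle in which a five-membered tetrazole ring, made of C2, N1, N4, N9 and N7, shares the atoms C2 and N7 with the six-membered ring. One new bond closes that ring: N7-N9 forms, joining the end of the chain to the ring nitrogen. No bond is lost. C2-N1 gains double-bond character, and both formal charges are gone from the drawing. On each side the group stands on the ring carbon three ring bonds from C2 and two from N7. It stands on none of the atoms whose bonds change and next to none of them.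

Neither the kind of energy nor the medium changes: each number is an electronic reaction energy in the gas phase; right-hand side less left-hand side, taken between the reactant and the product, each at its lowest located minimum: that is either member's reaction energy; a difference of 1.0 kcal/mol or less is too close to call; above that, the lower reaction energy is the more negative or less positive one; structures are not part of the comparison: reactants and products are those optimised at B3LYP-D3(BJ)/def2-SVP for both levels.

The reaction energies at B3LYP/def2-SVP are 1.6 kcal/mol (the cyclobutyl member) and 2.9 kcal/mol (the oxazol-2-yl member); the difference comes to 1.3 kcal/mol, and the lower value belongs to the cyclobutyl member.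

Taken at B3LYP-D3(BJ)/def2-SVP, the reaction energy is 0.8 kcal/mol in the cyclobutyl member's case and 2.1 kcal/mol in the oxazol-2-yl member's; the difference comes to 1.3 kcal/mol, and the lower value belongs to the cyclobutyl member.

Run the oxazol-2-yl member's reaction forwards and the cyclobutyl member's backwards, on paper: the energy of that exchange is the oxazol-2-yl member's reaction energy less the cyclobutyl member's.

Putting B3LYP-D3(BJ)/def2-SVP in place of B3LYP/def2-SVP shifts the cyclobutyl member's reaction energy by -0.8 kcal/mol and the oxazol-2-yl member's by -0.8 kcal/mol; the difference is +1.3 kcal/mol both times: unchanged to the tenth.

In this class, where 447 pairs of 391 reactions are counted, one reaction energy shifts by 0.7 kcal/mol and a pair's difference by 0.1 kcal/mol (median sizes); in eight pairs out of ten the difference changes by 0.1 kcal/mol at most; ranking is possible at B3LYP/def2-SVP for 166 pairs: at B3LYP-D3(BJ)/def2-SVP the ranking comes out the same in 159, opposite in none, too close to call in 7; the pairs counted for the class include this pair.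

For one more pair from the class, the difference at B3LYP/def2-SVP serves as the estimate at B3LYP-D3(BJ)/def2-SVP, to within 0.1 kcal/mol eight times out of ten; in 159 of the 166 ranked pairs the lower member stays the same; single reaction energies are shifted at least twice as much, 0.7 kcal/mol against 0.1 kcal/mol in the median; the accuracy of either level is not what these counts test.

In this pair the difference is the same to the tenth at both settings, within the rule's 0.1 kcal/mol; the ranking is the same both times: the cyclobutyl member lies lower at B3LYP/def2-SVP and at B3LYP-D3(BJ)/def2-SVP.

How often such an estimate holds was counted on some computed cases of the class; for further cases it may hold less often.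

With the geometries unchanged, a better level, ωB97M-V/def2-TZVP, gives reaction energies of -5.2 kcal/mol for the cyclobutyl member and -3.7 kcal/mol for the oxazol-2-yl member. In electronic energy each step is therefore downhill, not uphill.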